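`C/[C:3]([N:6]=[CH2:4])=[N:9]\N`

Four atoms carry the whole change: C3, N6, C4 and N9, and at the saddle point these reacting atoms form a ring of four. In the open reactant `C/[C:3]([N:6]=[CH2:4])=[N:9]\N` they stand as a chain. The methylene carbon C4 is doubly bonded to N6, N6 is singly bonded to C3, and C3, which bears the methyl group, is doubly bonded to N9. N9 in turn carries the amino group.

What has to happen for the product `C[C:3]1=[N:6][CH2:4][N:9]1N` to appear? The two ends of the chain have to meet. C4-N9 forms. C4-N6 drops to a single bond. C3-N6 rises to a double bond. C3-N9 drops to a single bond. Four bonds change in the same step, and the amino group and the methyl group stay where they were.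

At which level were the structures found? The saddle point and the minima on both sides of it were optimised at B3LYP-D3(BJ)/def2-SVP in the gas phase. Every other level named below is a single point on those structures.

How are the energies counted? Throughout, barriers are counted from the minimum at the reactant end of the path; unless something else is named they are given in electronic energy, in the gas phase, at B3LYP-D3(BJ)/def2-SVP.

How much does the height of this one saddle point depend on the level that is asked? Three other levels are at hand, and each is set against the level of the optimisation.

What happens when the same level is taken without its dispersion term? The calculation gives a plain answer: set against B3LYP-D3(BJ)/def2-SVP, B3LYP/def2-SVP//B3LYP-D3(BJ)/def2-SVP moves the barrier, counted from the minimum at the reactant end of the path, by 0.3 kcal/mol, which counts as about the same, both in electronic energy in the gas phase.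

What does the second of the three levels do? Here, set against B3LYP-D3(BJ)/def2-SVP, M06-2X/def2-TZVP//B3LYP-D3(BJ)/def2-SVP raises the barrier, counted from the minimum at the reactant end of the path, by 1.3 kcal/mol, both in electronic energy in the gas phase.

And the third? In this case, set against B3LYP-D3(BJ)/def2-SVP, ωB97M-V/def2-TZVP//B3LYP-D3(BJ)/def2-SVP moves the barrier, counted from the minimum at the reactant end of the path, by 0.3 kcal/mol, which counts as about the same, both in electronic energy in the gas phase.

How high, then, is the climb to the closing ring at each level? According to the calculation, the barrier in electronic energy above the minimum at the reactant end of the path in the gas phase, always with the saddle point and the minima on both sides as optimised at B3LYP-D3(BJ)/def2-SVP, comes to 31.5 kcal/mol at B3LYP-D3(BJ)/def2-SVP, 31.2 kcal/mol at B3LYP/def2-SVP, 32.8 kcal/mol at M06-2X/def2-TZVP and 31.2 kcal/mol at ωB97M-V/def2-TZVP.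

Where does the closed product lie against the open chain? For the level of the optimisation the calculation gives a 13.8 kcal/mol reaction energy in electronic energy between the minima at the two ends of the path at B3LYP-D3(BJ)/def2-SVP in the gas phase. With the dispersion term left out it gives a 13.4 kcal/mol reaction energy in electronic energy between the minima at the two ends of the path at B3LYP/def2-SVP//B3LYP-D3(BJ)/def2-SVP in the gas phase. The next level yields a 10.5 kcal/mol reaction energy in electronic energy between the minima at the two ends of the path at M06-2X/def2-TZVP//B3LYP-D3(BJ)/def2-SVP in the gas phase. The remaining level yields a 9.3 kcal/mol reaction energy in electronic energy between the minima at the two ends of the path at ωB97M-V/def2-TZVP//B3LYP-D3(BJ)/def2-SVP in the gas phase.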